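`CCC(C)(C)[C:3]#[CH:8].C[S:6][OH:1]>>CCC(C)(C)[C:3](=[CH2:8])[S@:6](C)=[O:1]`

`CC(C)(c1ccc(Br)cc1)[C:3]#[CH:8].C[S:6][OH:1]>>CC(C)(c1ccc(Br)cc1)[C:3](=[CH2:8])[S@:6](C)=[O:1]`

Taken from left to right as drawn, the one reaction is a syn addition of a sulfenic acid to an alkyne over five centres, giving the vinyl sulfoxide and so is the other.

Both reactions have the same partner on the left-hand side, the sulfenic acid, in which S6 bears a methyl group and O1, and O1 bears H1. The other molecule on the left-hand side is in each case a terminal alkyne: C3 and C8 are joined by a triple bond, C8 is the terminal carbon, and C3 is bound to a quaternary carbon that carries two methyl groups. On the right-hand side of each reaction stands a single molecule, the vinyl sulfoxide. It has two bonds that the left-hand side lacks: C8-H1, which makes C8 a methylene end, and C3-S6, which joins the sulfur to the carbon that bears the quaternary centre. O1-H1 is gone. C8-C3, a triple bond on the left-hand side, is a double bond on the right-hand side, and the bond between sulfur and oxygen, drawn single on the left-hand side, is drawn double on the right-hand side. The one group that is changed is the remaining substituent on the quaternary carbon: an ethyl group in the ethyl member, and a phenyl ring with bromine opposite the point of attachment in the 4-bromophenyl member. The atom through which this group is attached lies two bonds from C3, on the left-hand side and on the right-hand side alike.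

Neither the kind of energy nor the level changes: each number is an electronic reaction energy at B3LYP-D3(BJ)/def2-SVP; reactants and products keep their gas-phase structures, and the solvent model is applied to these in a single-point calculation; both reaction energies are defined alike: the difference between the separate, relaxed molecules of the two sides, with the left-hand side subtracted; which member has the lower, that is the more negative, reaction energy is said only for differences above 1.0 kcal/mol.

For the reaction energy in the gas phase the calculation returns -24.9 kcal/mol for the ethyl member and -27.1 kcal/mol for the 4-bromophenyl member, so that the 4-bromophenyl member lies 2.2 kcal/mol lower.

In a conductor-like polarizable continuum model of acetonitrile, -24.5 kcal/mol is computed as the reaction energy of the ethyl member, -26.4 kcal/mol as that of the 4-bromophenyl member: the 4-bromophenyl member is lower in reaction energy by 1.9 kcal/mol.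

Run the 4-bromophenyl member's reaction forwards and the ethyl member's backwards, on paper: the energy of that exchange is the 4-bromophenyl member's reaction energy less the ethyl member's.

Putting the conductor-like model of acetonitrile in place of the gas phase shifts the ethyl member's reaction energy by +0.4 kcal/mol and the 4-bromophenyl member's by +0.7 kcal/mol; the difference was -2.2 kcal/mol and becomes -1.9 kcal/mol: a change of 0.3 kcal/mol.

In this class, where 217 pairs of 172 reactions are counted, a reaction energy shifts by 0.7 kcal/mol in the median, a difference by 0.5 kcal/mol (sizes only); eight in ten differences change by 0.9 kcal/mol at most; a lower member is named in the gas phase in 144 pairs; in the conductor-like model of acetonitrile that member stays lower in 133, gives way in none, and the call is too close in 11; that count includes this pair.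

If the pair is a new one of this class, carry the difference in the gas phase over unchanged; eight times out of ten the difference in the conductor-like model of acetonitrile lies within 0.9 kcal/mol of that; the lower member stays the lower in 133 of 144 pairs that can be ranked; single reaction energies are shifted more, but less than twice as much: 0.7 kcal/mol against 0.5 kcal/mol in the median; what is measured is the change of medium, not the error of the continuum model.

The rule, applied to this pair, misses by 0.3 kcal/mol, within the 0.9 kcal/mol allowed; the 4-bromophenyl member stays the lower member, in the gas phase and in the conductor-like model of acetonitrile.

How often such an estimate holds was counted on some computed cases of the class; for further cases it may hold less often.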